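The ring in which the bonds change has five atoms, and the reaction as drawn names them: `C[CH:6]=[N+:2]=[N-:5].CO[C:9]#[CH:7]>>CO[C:9]1=[CH:7][N:5]=[N:2][C@@H:6]1C`.

C6, the carbon bearing the methyl group in `C[CH:6]=[N+:2]=[N-:5]`, meets C9, the alkyne carbon bearing the methoxy group in `[CH:7]#[C:9]OC`, and C6-C9 forms. At the other end of the diazo unit, N5 meets the terminal alkyne carbon C7, and N5-C7 forms. C6-N2 drops to a single bond, and the triple bond C9-C7 is drawn double in `COC1=CN=N[C@@H]1C`. As drawn, from left to right, this step is a 1,3-dipolar cycloaddition of a diazo compound to an alkyne.

How high is the saddle point of this ring closure? And how far does that height move with the kind of energy, the level and the medium? The setting, unless another is named: electronic energy, ωB97M-V/def2-TZVP//B3LYP-D3(BJ)/def2-SVP, the gas phase, with a barrier measured from the separated molecules. The saddle point of the step carries a 12.1 kcal/mol barrier in electronic energy above the separated molecules at ωB97M-V/def2-TZVP//B3LYP-D3(BJ)/def2-SVP in the gas phase.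

What happens once the molecules vibrate? Zero-point energy is the energy of vibration that a molecule keeps at absolute zero. With that term included, the calculation arrives at a 13.3 kcal/mol barrier in electronic energy with zero-point energy above the separated molecules at ωB97M-V/def2-TZVP//B3LYP-D3(BJ)/def2-SVP in the gas phase.

And enthalpy? The same saddle point now stands at a 12.6 kcal/mol barrier in enthalpy above the separated molecules at ωB97M-V/def2-TZVP//B3LYP-D3(BJ)/def2-SVP in the gas phase.

What does free energy make of it? This step has a 25.6 kcal/mol barrier in free energy (harmonic, 1 atm) above the separated molecules at ωB97M-V/def2-TZVP//B3LYP-D3(BJ)/def2-SVP in the gas phase. Next comes the treatment of the low modes, with a 25.7 kcal/mol barrier in free energy (low modes after Grimme, 1 atm) above the separated molecules at ωB97M-V/def2-TZVP//B3LYP-D3(BJ)/def2-SVP in the gas phase. The standard state is the remaining choice, and it brings a 23.7 kcal/mol barrier in free energy (harmonic, 1 M) above the separated molecules at ωB97M-V/def2-TZVP//B3LYP-D3(BJ)/def2-SVP in the gas phase. Both choices at once leave a 23.8 kcal/mol barrier in free energy (low modes after Grimme, 1 M) above the separated molecules at ωB97M-V/def2-TZVP//B3LYP-D3(BJ)/def2-SVP in the gas phase.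

Does the electronic barrier depend on the method? Keeping the structures of the saddle point and of the minima on both sides as B3LYP-D3(BJ)/def2-SVP gave them, the barrier in electronic energy above the separated molecules in the gas phase is 9.3 kcal/mol at B3LYP-D3(BJ)/def2-SVP, 11.4 kcal/mol at M06-2X/6-311+G(d,p), 10.4 kcal/mol at M06-2X/6-31G(d), 12.2 kcal/mol at ωB97X-D/def2-SVP and 12.1 kcal/mol at ωB97M-V/def2-TZVP.

How does each method stand against the one that supplied the geometries? In one case, going from B3LYP-D3(BJ)/def2-SVP to M06-2X/6-31G(d)//B3LYP-D3(BJ)/def2-SVP, in electronic energy in the gas phase, raises the barrier, counted from the separated molecules, by 1.1 kcal/mol. In a second case, going from B3LYP-D3(BJ)/def2-SVP to M06-2X/6-311+G(d,p)//B3LYP-D3(BJ)/def2-SVP, in electronic energy in the gas phase, raises the barrier, counted from the separated molecules, by 2.1 kcal/mol. For the remaining functional, going from B3LYP-D3(BJ)/def2-SVP to ωB97X-D/def2-SVP//B3LYP-D3(BJ)/def2-SVP, in electronic energy in the gas phase, raises the barrier, counted from the separated molecules, by 2.9 kcal/mol.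

What does a surrounding continuum do to the saddle point? For the polar case, at B3LYP-D3(BJ)/def2-SVP, in electronic energy, a conductor-like polarizable continuum model of acetonitrile in place of the gas phase raises the barrier, counted from the separated molecules, by 1.9 kcal/mol. Turning to toluene, at B3LYP-D3(BJ)/def2-SVP, in electronic energy, a conductor-like polarizable continuum model of toluene in place of the gas phase raises the barrier, counted from the separated molecules, by 1.1 kcal/mol. With the second model, at B3LYP-D3(BJ)/def2-SVP, in electronic energy, the SMD (solvation model based on density) continuum model of toluene in place of the gas phase moves the barrier, counted from the separated molecules, by 0.4 kcal/mol: the two values count as about the same.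

Where does the step lead?

The step shows a reaction energy of -61.8 kcal/mol in electronic energy between the minima at the two ends of the path at B3LYP-D3(BJ)/def2-SVP in the gas phase.

The step has a reaction energy of -65.8 kcal/mol in electronic energy between the minima at the two ends of the path at ωB97M-V/def2-TZVP//B3LYP-D3(BJ)/def2-SVP in the gas phase.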